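Start with what the drawing holds: `C[C:2](=[CH:6][CH-:3][N+:1](c1cccc([N+](=O)[O-])c1)=[CH2:4])[CH3:8]>>C[C:2](/[CH:6]=[CH:3]\[N:1](c1cccc([N+](=O)[O-])c1)[CH3:4])=[CH2:8]`. On the left, N1 bears the nitrophenyl ring and a formal positive charge, and it is double-bonded to the methylene carbon C4. Its third neighbour, C3, carries the formal negative charge and is joined to C6, itself double-bonded to C2. C2 bears two methyl groups, and one of them, C8, holds the hydrogen H8.

As drawn, from left to right, this step is a [1,6] shift of hydrogen from a methyl group, cis to the dipole on the far carbon of the vinyl group, to the methylene end of a vinyl azomethine ylide, giving an N-methyl-1-aminodiene.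

As drawn, H8-C8 breaks and H8-C4 forms. Along the chain, C8-C2 rises to a double bond, C6-C3 rises to a double bond, C2-C6 drops to a single bond and N1-C4 drops to a single bond. That much is bookkeeping. How high is the saddle point between the two ends? And what does "the barrier" refer to: which kind of energy, which method, which medium?

The terms have to be fixed first: the level is ωB97M-V/def2-TZVP//B3LYP-D3(BJ)/def2-SVP in the gas phase, the energies are given in electronic energy and a barrier is counted from the reactant at its lowest located minimum, unless something else is named. On those terms the step faces a 5.7 kcal/mol barrier in electronic energy above the reactant at its lowest located minimum at ωB97M-V/def2-TZVP//B3LYP-D3(BJ)/def2-SVP in the gas phase.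

What changes once zero-point energy enters? The step then carries a 4.5 kcal/mol barrier in electronic energy with zero-point energy above the reactant at its lowest located minimum at ωB97M-V/def2-TZVP//B3LYP-D3(BJ)/def2-SVP in the gas phase.

And in enthalpy? The calculation puts the step at a 3.5 kcal/mol barrier in enthalpy above the reactant at its lowest located minimum at ωB97M-V/def2-TZVP//B3LYP-D3(BJ)/def2-SVP in the gas phase.

The free energy of activation is the difference in free energy between the transition state and the reactant, the quantity that enters the rate of a step. The harmonic treatment yields a 6.5 kcal/mol barrier in free energy (harmonic, 1 atm) above the reactant at its lowest located minimum at ωB97M-V/def2-TZVP//B3LYP-D3(BJ)/def2-SVP in the gas phase.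

What if the low modes are handled differently? Here the step has a 5.9 kcal/mol barrier in free energy (low modes after Grimme, 1 atm) above the reactant at its lowest located minimum at ωB97M-V/def2-TZVP//B3LYP-D3(BJ)/def2-SVP in the gas phase. With the standard state changed as well, the calculation arrives at a 5.9 kcal/mol barrier in free energy (low modes after Grimme, 1 M) above the reactant at its lowest located minimum at ωB97M-V/def2-TZVP//B3LYP-D3(BJ)/def2-SVP in the gas phase.

How much of the number belongs to the method? Level after level on the same structures (the saddle point and the minima on both sides, from B3LYP-D3(BJ)/def2-SVP), the barrier in electronic energy above the reactant at its lowest located minimum in the gas phase reads 4.1 kcal/mol at B3LYP-D3(BJ)/def2-SVP, 5.3 kcal/mol at M06-2X/6-311+G(d,p), 4.4 kcal/mol at PBE0-D3(BJ)/def2-TZVP, 4.6 kcal/mol at ωB97X-D/6-311+G(d,p) and 5.7 kcal/mol at ωB97M-V/def2-TZVP.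

The question of a surrounding medium comes last. At B3LYP-D3(BJ)/def2-SVP, in electronic energy, the SMD (solvation model based on density) continuum model of acetonitrile in place of the gas phase moves the barrier, counted from the reactant at its lowest located minimum, by 0.6 kcal/mol: the two values count as about the same. Next, at B3LYP-D3(BJ)/def2-SVP, in electronic energy, the SMD (solvation model based on density) continuum model of toluene in place of the gas phase moves the barrier, counted from the reactant at its lowest located minimum, by 0.1 kcal/mol: the two values count as about the same.

Where does the step lead?

The step comes out with a reaction energy of -28.0 kcal/mol in electronic energy between the minima at the two ends of the path at B3LYP-D3(BJ)/def2-SVP in the gas phase.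

The path ends with a reaction energy of -32.2 kcal/mol in electronic energy between the minima at the two ends of the path at ωB97M-V/def2-TZVP//B3LYP-D3(BJ)/def2-SVP in the gas phase.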